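Look first at what all four paths share. You start from the same two molecules, `CC(C)/[CH:1]=[S+:9]/[O-:5]` and `C/[CH:4]=[CH:6]\c1ccoc1`. The former is a chain of three atoms, C1, S9 and O5, with a formal plus on S9, a formal minus on O5 and the isopropyl group on C1. The latter has its double bond between C4 and C6, with the methyl group on C4 and the furan ring on C6. Whatever the path, C1 and O5 each take a new bond to one carbon of that double bond, and a ring of five atoms closes. C1-S9 drops to a single bond, and so does C4-C6.

Where, then, is the fork? Ask which carbon of the double bond meets C1. In one orientation C1-C4 and O5-C6 form, as in `CC(C)/[CH:1]=[S+:9]/[O-:5].C/[CH:4]=[CH:6]\c1ccoc1>>CC(C)[C@@H:1]1[S:9][O:5][C@@H:6](c2ccoc2)[C@H:4]1C`: this is the exo methyl-bearing carbon at carbon path. In the other, C1-C6 and O5-C4 form, as in `CC(C)/[CH:1]=[S+:9]/[O-:5].C/[CH:4]=[CH:6]\c1ccoc1>>CC(C)[C@@H:1]1[S:9][O:5][C@@H:4](C)[C@H:6]1c1ccoc1`: this is the exo methyl-bearing carbon at oxygen path. Each orientation also has a second, endo path, which gives a different diastereomer. The endo methyl-bearing carbon at oxygen path makes C1-C6 and O5-C4 too and ends in `CC(C)[C@@H:1]1[S:9][O:5][C@H:4](C)[C@@H:6]1c1ccoc1`. The endo methyl-bearing carbon at carbon path makes C1-C4 and O5-C6 too and ends in `CC(C)[C@H]1SO[C@@H](c2ccoc2)[C@H]1C`.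

That leaves three things open. How far have the new bonds come at each transition state? How high is each barrier? And what goes along with the barrier?

As you follow each path, keep in mind that the bond orders are of Wiberg's kind, in the IAO basis and the charges are IAO charges, at B3LYP-D3(BJ)/def2-SVP. Energies are given in electronic energy at ωB97M-V/def2-TZVP//B3LYP-D3(BJ)/def2-SVP in the gas phase, unless something else is named, and a barrier is counted from the separated molecules.

Take the exo methyl-bearing carbon at carbon path: the two forming bonds have made 37% of their change in bond order on average at the transition state of the exo methyl-bearing carbon at carbon path. The calculation gives a barrier of 20.4 kcal/mol in electronic energy above the separated molecules at ωB97M-V/def2-TZVP//B3LYP-D3(BJ)/def2-SVP in the gas phase on the exo methyl-bearing carbon at carbon path. Now the exo methyl-bearing carbon at oxygen path: the two forming bonds have made 37% of their change in bond order on average at the transition state of the exo methyl-bearing carbon at oxygen path. Here you get a barrier of 18.4 kcal/mol in electronic energy above the separated molecules at ωB97M-V/def2-TZVP//B3LYP-D3(BJ)/def2-SVP in the gas phase on the exo methyl-bearing carbon at oxygen path. On to the endo methyl-bearing carbon at oxygen path: the two forming bonds have made 38% of their change in bond order on average at the transition state of the endo methyl-bearing carbon at oxygen path. That structure has a barrier of 17.9 kcal/mol in electronic energy above the separated molecules at ωB97M-V/def2-TZVP//B3LYP-D3(BJ)/def2-SVP in the gas phase on the endo methyl-bearing carbon at oxygen path. Last comes the endo methyl-bearing carbon at carbon path: the two forming bonds have made 34% of their change in bond order on average at the transition state of the endo methyl-bearing carbon at carbon path. The computed value is a barrier of 19.3 kcal/mol in electronic energy above the separated molecules at ωB97M-V/def2-TZVP//B3LYP-D3(BJ)/def2-SVP in the gas phase on the endo methyl-bearing carbon at carbon path.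

How do the two oxygen paths compare? The barrier in electronic energy above the separated molecules at ωB97M-V/def2-TZVP//B3LYP-D3(BJ)/def2-SVP in the gas phase of the endo methyl-bearing carbon at oxygen path and that of the exo methyl-bearing carbon at oxygen path lie 0.5 kcal/mol apart, which counts as about the same. Can you pick between them? The endo methyl-bearing carbon at oxygen path and the exo methyl-bearing carbon at oxygen path lie too close to name a winner. And the carbon paths beside them? The barrier in electronic energy above the separated molecules at ωB97M-V/def2-TZVP//B3LYP-D3(BJ)/def2-SVP in the gas phase on the exo methyl-bearing carbon at oxygen path, 18.4 kcal/mol, is lower than that on the exo methyl-bearing carbon at carbon path, 20.4 kcal/mol. On the endo side, the barrier in electronic energy above the separated molecules at ωB97M-V/def2-TZVP//B3LYP-D3(BJ)/def2-SVP in the gas phase on the endo methyl-bearing carbon at oxygen path, 17.9 kcal/mol, is lower than that on the endo methyl-bearing carbon at carbon path, 19.3 kcal/mol. Within the carbon pair, the barrier in electronic energy above the separated molecules at ωB97M-V/def2-TZVP//B3LYP-D3(BJ)/def2-SVP in the gas phase on the endo methyl-bearing carbon at carbon path, 19.3 kcal/mol, is lower than that on the exo methyl-bearing carbon at carbon path, 20.4 kcal/mol. The highest barrier in electronic energy above the separated molecules at ωB97M-V/def2-TZVP//B3LYP-D3(BJ)/def2-SVP in the gas phase in the series is 20.4 kcal/mol, on the exo methyl-bearing carbon at carbon path.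

What sets the transition states apart? Ask how evenly the two new bonds grow. C1-C4 is further along than O5-C6 at the transition state of the exo methyl-bearing carbon at carbon path, and C1-C4 is further along than O5-C6 at the transition state of the endo methyl-bearing carbon at carbon path. On the oxygen paths, at the transition state of the exo methyl-bearing carbon at oxygen path, C1-C6 and O5-C4 are about equally far along, and at the transition state of the endo methyl-bearing carbon at oxygen path, O5-C4 and C1-C6 are about equally far along. One measure covers all four: in rising order of the synchronicity at the transition state: the endo methyl-bearing carbon at carbon path, 0.70, and the exo methyl-bearing carbon at carbon path, 0.73, about the same; the endo methyl-bearing carbon at oxygen path, 0.99, and the exo methyl-bearing carbon at oxygen path, 1.00, about the same. And how far along is each transition state on the whole? The transition state is early in all four paths. What about O5, the atom that takes a new bond on every path? In rising order of the charge on O5 at the transition state: the endo methyl-bearing carbon at carbon path, -0.74 e, and the exo methyl-bearing carbon at carbon path, -0.74 e, about the same; the exo methyl-bearing carbon at oxygen path, -0.71 e, and the endo methyl-bearing carbon at oxygen path, -0.70 e, about the same.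

Now the products, relaxed and apart. In rising order of the reaction energy in electronic energy between the separate, relaxed molecules of the two sides at ωB97M-V/def2-TZVP//B3LYP-D3(BJ)/def2-SVP in the gas phase: the endo methyl-bearing carbon at oxygen path, -37.8 kcal/mol; the exo methyl-bearing carbon at oxygen path, -36.7 kcal/mol; the endo methyl-bearing carbon at carbon path, -34.8 kcal/mol, and the exo methyl-bearing carbon at carbon path, -34.2 kcal/mol, about the same. Does the reaction energy go along with the barrier here? Among the four paths, in every pair that differs in both, the lower barrier in electronic energy above the separated molecules at ωB97M-V/def2-TZVP//B3LYP-D3(BJ)/def2-SVP in the gas phase goes with the lower reaction energy between the separate, relaxed molecules of the two sides; in one further pair the barrier differs though the reaction energy does not.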